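A: Read the drawing before anything else: `C[C:7](=[S:6])[O:2][c:3]1ccc(-c2ccco2)cc1>>C[C:7]([S:6][c:3]1ccc(-c2ccco2)cc1)=[O:2]`. On the left, C7 carries a methyl group, a double bond to S6 and a single bond to O2. O2 links C7 to C3, a carbon of a benzene ring. The ring position para to C3 carries a furan ring.

B: And on the right?

A: S6 now links C7 to C3, and O2 is bound to C7 alone. C3-S6 forms and C3-O2 breaks. O2-C7 rises to a double bond and C7-S6 drops to a single bond. The methyl group and the furan ring are drawn alike on both sides.

B: So C3 moves between two atoms that both sit on C7?

A: Yes, within one molecule. As drawn, from left to right, this step is a 1,3 shift of an aryl group from oxygen to sulfur in O-aryl thiono compounds.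

B: Then the questions are open. How high is the saddle point? From where is that height counted? What do other levels give for the same structures?

A: One convention covers the energies here: unless the sentence names something else, read every energy as electronic energy at ωB97M-V/def2-TZVP on geometries from B3LYP-D3(BJ)/def2-SVP in the gas phase and every barrier as measured from the reactant at its lowest located minimum. For this saddle point the calculation gives a barrier of 43.7 kcal/mol at ωB97M-V/def2-TZVP//B3LYP-D3(BJ)/def2-SVP in the gas phase, in electronic energy, above the reactant at its lowest located minimum.

B: The path has a minimum of its own at the reactant end. What does the count from that point give?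

A: That starting point carries a barrier of 43.7 kcal/mol at ωB97M-V/def2-TZVP//B3LYP-D3(BJ)/def2-SVP in the gas phase, in electronic energy, above the minimum at the reactant end of the path.

B: Now hold the structures still and change the level. What comes out for each?

A: Keeping the structures of the saddle point and of the minima on both sides as B3LYP-D3(BJ)/def2-SVP gave them, the barrier in electronic energy above the reactant at its lowest located minimum in the gas phase is 41.8 kcal/mol at B3LYP-D3(BJ)/def2-SVP, 39.7 kcal/mol at B3LYP-D3(BJ)/def2-TZVP, 46.4 kcal/mol at M06-2X/def2-TZVP, 42.6 kcal/mol at PBE0-D3(BJ)/def2-SVP and 43.7 kcal/mol at ωB97M-V/def2-TZVP.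

B: How does each one stand against the level that produced the geometries? Begin with the same functional and the bigger basis set.

A: Set against B3LYP-D3(BJ)/def2-SVP, B3LYP-D3(BJ)/def2-TZVP//B3LYP-D3(BJ)/def2-SVP lowers the barrier, counted from the reactant at its lowest located minimum, by 2.1 kcal/mol; both barriers are in electronic energy in the gas phase.

B: And the other two?

A: Set against B3LYP-D3(BJ)/def2-SVP, M06-2X/def2-TZVP//B3LYP-D3(BJ)/def2-SVP raises the barrier, counted from the reactant at its lowest located minimum, by 4.6 kcal/mol; both barriers are in electronic energy in the gas phase. Set against B3LYP-D3(BJ)/def2-SVP, PBE0-D3(BJ)/def2-SVP//B3LYP-D3(BJ)/def2-SVP moves the barrier, counted from the reactant at its lowest located minimum, by 0.8 kcal/mol: the two values count as about the same; both barriers are in electronic energy in the gas phase.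

B: Where does the step lead, once the aryl group stands on sulfur?

A: The step has a reaction energy of -12.3 kcal/mol at ωB97M-V/def2-TZVP//B3LYP-D3(BJ)/def2-SVP in the gas phase, in electronic energy, between the minima at the two ends of the path. It also has a reaction energy of -11.3 kcal/mol at B3LYP-D3(BJ)/def2-SVP in the gas phase, in electronic energy, between the minima at the two ends of the path.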